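`C#[C:8][NH:4][C:7](=O)[OH:9]`

On N4 of the reactant `C#[C:8][NH:4][C:7](=O)[OH:9]` sit three things: one hydrogen, the ethynyl group, attached through C8, and the carbonyl carbon C7. Besides N4, C7 bears a doubly bonded oxygen, which has no label, and the hydroxyl oxygen O9 with its hydrogen. So this is a carbamic acid with an ethynyl group on its nitrogen. C8 is the inner carbon of the carbon-carbon triple bond; the terminal carbon holds one hydrogen and has no label either. Nothing carries a formal charge, on either side of the arrow. The step as drawn is `C#[C:8][NH:4][C:7](=O)[OH:9]>>O=[C:7]=[NH:4].C#[C:8][OH:9]`. The steps of its class are taken from two public data sets and computed anew: those in which the same pattern of bonds between the same elements forms, breaks and changes in order.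

One molecule goes in and two come out. Worth keeping straight for later: the oxygen that changes partners is the hydroxyl one, O9, and the carbonyl oxygen stays on C7. At the saddle point the reacting atoms N4, C7, O9 and C8 form a ring of four atoms. Two bonds break in this step, C7-O9 and N4-C8. O9-C8 forms, which gives ethynol, `C#CO`, with the hydroxyl group on the alkyne carbon where the nitrogen stood. N4-C7 rises to a double bond, which gives isocyanic acid, `[NH:4]=[C:7]=O`, where C7 is doubly bonded to both N4 and its oxygen and N4 still bears its hydrogen. No bond to hydrogen changes, and the triple bond stays as drawn.

Electronic energies in the gas phase, barriers from the minimum at the reactant end of the path; both levels on geometries from B3LYP-D3(BJ)/def2-SVP.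

The barrier of this step: 80.7 kcal/mol at B3LYP/def2-SVP; 80.3 kcal/mol at B3LYP-D3(BJ)/def2-SVP; the move, -0.4 kcal/mol.

Over 143 steps of the class, computed alike, that change has a median of -0.3 kcal/mol; its middle eight tenths run from -1.0 kcal/mol to +0.3 kcal/mol: this step lies inside that span.

The class's median move, -0.3 kcal/mol, is small: what counts on a next step of this class computed alike is the allowance: the barrier at B3LYP/def2-SVP with the median added came within 0.7 kcal/mol of the barrier at B3LYP-D3(BJ)/def2-SVP in eight of ten or more of these steps.

For this step too the sum came within the allowance: 80.4 kcal/mol, 0.1 kcal/mol from its barrier at B3LYP-D3(BJ)/def2-SVP; with nothing added the two barriers lie 0.4 kcal/mol apart; this step is one of the 143 steps counted.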